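`O=[N+]([O-])c1ccc([C:6]2=[CH:10][C@@H:11]3[C:5](=O)[O:4][C@H:9]2[CH:8]=[CH:2]3)cc1`

Two bonds have to break in this step, C11-C5 and C9-O4, and you can find both in the drawing: `O=[N+]([O-])c1ccc([C:6]2=[CH:10][C@@H:11]3[C:5](=O)[O:4][C@H:9]2[CH:8]=[CH:2]3)cc1>>O=[C:5]=[O:4].O=[N+]([O-])c1ccc(-[c:6]2[cH:9][cH:8][cH:2][cH:11][cH:10]2)cc1`. As drawn, from left to right, this step is a retro-Diels-Alder loss of carbon dioxide from the bicyclic adduct of a 2-pyrone and an alkyne.

Let us walk through the reactant, `O=[C:5]1[O:4][C@H:9]2[CH:8]=[CH:2][C@@H:11]1[CH:10]=[C:6]2c1ccc([N+](=O)[O-])cc1`, atom by atom. C9 and C11 are the bridgeheads of the bicyclic skeleton. Three bridges join them: C6 and C10, with a double bond between the two; C8 and C2, with a second double bond; and the ester link of O4 and C5. C5 carries the carbonyl oxygen. The nitrophenyl group stands on C6, and you can check that it keeps all its bonds through the step.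

Now go round the ring that the two carbon bridges make: C6, C10, C11, C2, C8, C9, six carbons. Cut C11-C5 and C9-O4 and this ring stands alone with the nitrophenyl group on it, and that is `O=[N+]([O-])c1ccc(-[c:6]2[cH:9][cH:8][cH:2][cH:11][cH:10]2)cc1`. What leaves is C5 with O4 and the carbonyl oxygen, `O=[C:5]=[O:4]`. On the way O4-C5 rises to a double bond. Inside the carbon ring, C11-C2, C11-C10, C8-C9 and C9-C6 each gain double-bond character.

That much the drawing tells you. For the rest you need the calculation and two conventions. What follows is electronic energy at B3LYP-D3(BJ)/def2-SVP in the gas phase wherever nothing else is named, with each barrier counted from the minimum at the reactant end of the path. Also, by bond order is meant the Wiberg bond order in the IAO basis.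

Start by looking at C11-C5 and C9-O4. At 1% of the stretch of the path in which the bonds change the electronic energy at B3LYP-D3(BJ)/def2-SVP in the gas phase is 3.6 kcal/mol above the minimum at the reactant end of the path, with C11-C5 at 1.57 Å (bond order 0.87), C9-O4 at 1.57 Å (0.83).

Where on the way does the transition state lie? The transition state comes at 35% of the stretch of the path in which the bonds change. And what do C11-C5 and C9-O4 look like at that point? At 35% of the stretch of the path in which the bonds change the electronic energy at B3LYP-D3(BJ)/def2-SVP in the gas phase is 14.9 kcal/mol above the minimum at the reactant end of the path, with C11-C5 at 1.76 Å (bond order 0.63), C9-O4 at 1.91 Å (0.46). How do you class that transition state? Judged by how far the bond changes have come at the transition state, 39% on average (under 40% early, over 60% late), the transition state is early; the per cent of the stretch says where it lies on the way, which is another measure. Along the path the bonds change in one stage.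

How high is the climb to it? The path has a barrier in electronic energy above the minimum at the reactant end of the path at B3LYP-D3(BJ)/def2-SVP in the gas phase that comes to 14.9 kcal/mol. Beside that stands a barrier in electronic energy above the minimum at the reactant end of the path at ωB97M-V/def2-TZVP//B3LYP-D3(BJ)/def2-SVP in the gas phase that comes to 19.4 kcal/mol.

Look once more at C11-C5 and C9-O4, now at the close of the stretch. At 100% of the stretch of the path in which the bonds change the electronic energy at B3LYP-D3(BJ)/def2-SVP in the gas phase is 26.3 kcal/mol below the minimum at the reactant end of the path, with C11-C5 at 2.39 Å (bond order 0.07), C9-O4 at 2.36 Å (0.02). The point at 100% of that stretch is not the path's end: its energy stands 27.6 kcal/mol above the minimum at the product end of the path. The step as drawn has a reaction energy in electronic energy between the minima at the two ends of the path at B3LYP-D3(BJ)/def2-SVP in the gas phase that comes to -53.9 kcal/mol.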